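Bonds to make and break in `Clc1ccc([N:7]=[N+:3]=[N-:9])cc1.C[C:2]#[C:6]Br>>C[c:2]1[n:7](-c2ccc(Cl)cc2)[n:3][n:9][c:6]1Br`: N7-C2 and N9-C6 form, and nothing is cut outright. The other changes are in bond order: C2-C6 is a triple bond in the alkyne and a ring bond in the product, and N3-N7 and N3-N9 are double bonds in the azide and ring bonds in the product. All of this belongs to the same step.

Note to self on who is who. On the azide side, N7 carries the para-chlorophenyl group, N3 is the middle nitrogen with the formal plus charge, and N9 is the terminal nitrogen with the formal minus charge. On the alkyne side, C2 carries the methyl group and C6 carries the bromine. The nitrogen chain has two different ends and the alkyne has two different ends, so the drawn product is one specific pairing: the aryl-bearing N7 bonds to the methyl-bearing C2, and the terminal N9 bonds to the bromine-bearing C6.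

The product is a neutral five-membered ring of three nitrogens and two carbons. Going round it from the methyl carbon: C2, N7, N3, N9, C6, then back to C2. The formal charges of the azide are gone in the product. Each substituent stays where it started: aryl on N7, methyl on C2, bromine on C6, with N3 and N9 bare. The carbon-bromine bond is still there in the product, and the chlorine and its benzene ring are untouched.

Each number in a solvent rests on single points at the gas-phase geometries, in electronic energy at B3LYP-D3(BJ)/def2-SVP, and is set against the gas phase; the barrier is counted from the complex of the two partners; up to 0.5 kcal/mol counts as about the same. For this step the calculation gives a barrier of 22.6 kcal/mol in the gas phase. With the conductor-like model, acetonitrile leaves the barrier unchanged to the tenth of a kcal/mol; toluene raises it by 0.1 kcal/mol: both count as about the same as in the gas phase. With SMD, acetonitrile lowers the barrier by 1.0 kcal/mol; toluene lowers it by 1.1 kcal/mol. Between the conductor-like model and SMD the barrier differs most for toluene: by 1.2 kcal/mol, SMD's being the lower. By charge is meant the IAO charge. The labelled atoms are the azide nitrogens N7, N3 and N9 and the alkyne carbons C2 and C6: N7-C2 and N9-C6 are the new bonds, and N3-N7, N3-N9 and C2-C6 drop in bond order. The labelled atoms bear 0.28 e less charge, whatever its sign, at the transition state than at the reactant end of the path. Take 100 steps computed alike whose labelled atoms bear over 0.10 e less charge, signs aside, at the transition state: acetonitrile in the conductor-like model lowers the barrier in 31 of them, leaves it about the same in 36 and raises it in 33; this step is among the 36 with about the same barrier; in SMD acetonitrile lowers this step's barrier.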